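`Cl[C:7]#[N+:4][O-:2].CC/[CH:5]=[CH:9]/C=O`

Take the ring in which the bonds change: at the transition state the reacting atoms C7, N4, O2, C9 and C5 form a ring of five atoms. Here is the reaction, with those labels on it: `Cl[C:7]#[N+:4][O-:2].CC/[CH:5]=[CH:9]/C=O>>CC[C@@H:5]1[C:7](Cl)=[N:4][O:2][C@H:9]1C=O`.

What does each reactant bring to that ring? One reactant, `Cl[C:7]#[N+:4][O-:2]`, is a nitrile oxide with chlorine on C7. C7 is drawn with a triple bond to N4, and N4 is joined to O2. N4 carries a formal plus charge and O2 a formal minus charge. This reactant gives the ring a chain of three atoms, with a carbon at one end and an oxygen at the other.

The other reactant, `CC/[CH:5]=[CH:9]/C=O`, gives two atoms, C5 and C9, joined by a double bond drawn trans. C5 bears an ethyl group, C9 bears a formyl group, and each of the two keeps one hydrogen.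

Three atoms and two atoms: which end meets which carbon? The labels tell you. C7-C5 forms, joining the carbon with the chlorine to the carbon with the ethyl group. O2-C9 forms, joining the oxygen to the carbon with the formyl group.

And what happens to the old bonds? C5-C9 drops to a single bond. C7-N4 is drawn triple in the reactant and double in the product, `CC[C@@H:5]1[C:7](Cl)=[N:4][O:2][C@H:9]1C=O`. O2-N4 is drawn single on both sides, and the product shows no formal charge on N4 or O2.

Now walk round the product as drawn: C5 to C7, C7 to N4, N4 to O2, O2 to C9, and C9 back to C5. That is a ring of five atoms. The chlorine stays on C7, the ethyl group on C5 and the formyl group on C9, whose carbon-oxygen double bond is drawn the same on both sides. C5 and C9 are stereocentres in the product. At the transition state in the calculation, the formyl group is s-cis to the reacting C5-C9 double bond.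

Each number in a solvent rests on single points at the gas-phase geometries, in electronic energy at B3LYP-D3(BJ)/def2-SVP, and is set against the gas phase; the barrier is counted from the complex of the two partners; up to 0.5 kcal/mol counts as about the same.

For this step the calculation finds a barrier of 7.8 kcal/mol in the gas phase.

Acetonitrile raises the barrier by 0.4 kcal/mol in the conductor-like model and raises it by 0.2 kcal/mol in SMD: both count as about the same as in the gas phase.

Toluene raises the barrier by 0.2 kcal/mol in the conductor-like model and raises it by 0.4 kcal/mol in SMD: both count as about the same as in the gas phase.

Between the two solvents in the conductor-like model the barrier differs by 0.2 kcal/mol, which counts as about the same.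

The charges are IAO charges.

The labelled atoms are C7, N4 and O2 of the reactant with the chlorine and C5 and C9 of the reactant with the ethyl group, and at them C7-C5 forms, O2-C9 forms, C5-C9 drops to a single bond, C7-N4 is drawn triple on one side and double on the other, and O2-N4 is drawn single on both sides.

Signs aside, the labelled atoms bear 0.21 e less charge at the transition state than at the reactant end of the path.

In every 100 steps computed alike whose labelled atoms bear over 0.10 e less charge, signs aside, at the transition state, acetonitrile in the conductor-like model lowers the barrier in 31, raises it in 33 and leaves it about the same in 36: this step belongs to the 36 with about the same barrier; in SMD acetonitrile leaves this step's barrier about the same.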